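`C/[N:1]=[N+:3](\C)[N-:8]C.C1C[CH:5]=[CH:2]O1`

What does putting a trifluoroacetyl group in place of the methyl group on N8 do to the barrier and the transition state of this cycloaddition?

The dipole `C/[N:1]=[N+:3](\C)[N-:8]C` carries a methyl group on each of its three nitrogens, N1, N3 and N8, and the alkene `[CH:5]1=[CH:2]OCC1` carries its ring oxygen on C2. The second dipole, `C/[N:1]=[N+:3](\C)[N-:8]C(=O)C(F)(F)F`, has a trifluoroacetyl group on N8 and is the same elsewhere. With labels, the reaction of the methyl member is `C/[N:1]=[N+:3](\C)[N-:8]C.C1C[CH:5]=[CH:2]O1>>C[N:1]1[N:3](C)[N:8](C)[C@H:2]2OCC[C@@H:5]12`. Two bonds form, N1-C5 and N8-C2, and the reacting atoms make a ring of five atoms. The group that differs stands directly on N8, an atom that gains a bond in this step.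

The forecaster reasoned that the ring oxygen would push electron density onto C5. It reasoned that the alkene would then be strongly electron-rich, and it argued that the barrier would depend on how well the dipole could accept electrons. A methyl group on N8 would leave the negative charge concentrated there, and that would make the dipole a poor match for this alkene. A trifluoroacetyl group should drain charge from N8 into its carbonyl, and that should lower the empty orbital of the whole dipole. The forecaster concluded that the trifluoroacetyl dipole would have the lower barrier, and it guessed a figure for the gap between the two.

Unless something else is named, barriers are counted from the separated molecules and given in electronic energy, in the gas phase, at ωB97M-V/def2-TZVP//B3LYP-D3(BJ)/def2-SVP. The blind forecast that the trifluoroacetyl member would have the lower barrier holds: the barrier in electronic energy above the separated molecules at ωB97M-V/def2-TZVP//B3LYP-D3(BJ)/def2-SVP in the gas phase for the trifluoroacetyl member, 8.3 kcal/mol, is lower than that for the methyl member, 23.9 kcal/mol. On the size of the gap, the blind forecast of 4.0 kcal/mol for the gap by which the trifluoroacetyl member would lie below the other, both barriers taken in electronic energy above the separated molecules at ωB97M-V/def2-TZVP//B3LYP-D3(BJ)/def2-SVP in the gas phase, came out 11.6 kcal/mol too small. In the calculation, the barrier in electronic energy above the separated molecules at ωB97M-V/def2-TZVP//B3LYP-D3(BJ)/def2-SVP in the gas phase of the trifluoroacetyl member lies 15.6 kcal/mol below that of the methyl member. For the method used for the geometries, the barrier in electronic energy above the separated molecules at B3LYP-D3(BJ)/def2-SVP in the gas phase for the trifluoroacetyl member, -0.7 kcal/mol, is lower than that for the methyl member, 18.4 kcal/mol.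

What do the two transition states look like? The bond orders are of Wiberg's kind, in the IAO basis, at B3LYP-D3(BJ)/def2-SVP. The group stands on N8. The next bond to ask about is N8-C2. At this bond, N8-C2 at the transition state of the trifluoroacetyl member, 2.29 Å, is longer than that bond at the transition state of the methyl member, 2.15 Å. The bond at the other end of the dipole is N1-C5. Here N1-C5 at the transition state of the trifluoroacetyl member, 2.07 Å, is shorter than that bond at the transition state of the methyl member, 2.18 Å. Each member can then be read on its own. Within the methyl member, N1-C5 at the transition state of the methyl member, 2.18 Å, and N8-C2, 2.15 Å, are about the same, and N1-C5 and N8-C2 are about equally far along at the transition state of the methyl member. Within the trifluoroacetyl member, N8-C2 at the transition state of the trifluoroacetyl member, 2.29 Å, is longer than N1-C5, 2.07 Å.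

On the progress of the forming bonds, the mean share of their change in bond order that the two forming bonds have made at the transition state of the methyl member, 34%, and that at the transition state of the trifluoroacetyl member, 34%, are about the same. How evenly do the two bonds change? The synchronicity at the transition state of the trifluoroacetyl member, 0.76, is smaller than that at the transition state of the methyl member, 0.99. The transition state is early in both members.

The step ends in a system of two fused five-membered rings, drawn `CN1[C@@H]2CCO[C@@H]2N(C(=O)C(F)(F)F)N1C` for the trifluoroacetyl member. Between the two products, the reaction energy in electronic energy between the separate, relaxed molecules of the two sides at ωB97M-V/def2-TZVP//B3LYP-D3(BJ)/def2-SVP in the gas phase for the trifluoroacetyl member, -44.5 kcal/mol, is lower than that for the methyl member, -38.2 kcal/mol.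

Does the N1-C5 distance at the transition state go along with the barrier in this pair?

In this pair the lower barrier in electronic energy above the separated molecules at ωB97M-V/def2-TZVP//B3LYP-D3(BJ)/def2-SVP in the gas phase goes with the shorter N1-C5 distance at the transition state.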